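`CCOC(=O)C[C:6](C)([CH3:8])[N+:5](=[O:9])[O-:2]`

Let us start with what the drawing gives us. C6 stands at the centre of the board, and it carries four groups: the nitro group through N5, two methyl groups, and a methylene that leads on to the ethyl ester group. One of those methyl carbons is C8, and one of its hydrogens is H8. The two oxygens on N5 are O2 and O9. So H8 sits on the carbon next to C6, and O2 sits on the nitrogen next to C6.

Here is the reaction as drawn: `CCOC(=O)C[C:6](C)([CH3:8])[N+:5](=[O:9])[O-:2]>>CCOC(=O)C[C:6](C)=[CH2:8].[N:5](=[O:9])[OH:2]`

The step drawn here, read from left to right, is a five-centre loss of nitrous acid from a nitroalkane.

Reading across the arrow, we see H8-O2 form, while H8-C8 and C6-N5 break. C8-C6 rises to a double bond. That leaves us with some open questions. Do we pass through an intermediate on the way across? How do H8-C8 and H8-O2 relate along the path? How long are the three bonds at the saddle point, and how far has each come?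

The path has a single stage, and along the path H8-C8 and H8-O2 change together.

Now the geometry. The reactant end of the computed path has H8-C8 at 1.10 Å at the reactant end of the path and C6-N5 at 1.55 Å. The optimised saddle point has 1.26 Å for H8-O2 and 1.37 Å for H8-C8 and 2.27 Å for C6-N5 at the transition state. The new bond ends up as H8-O2 at 0.98 Å at the product end of the path.

What moves as the system crosses the saddle? The structure there has a single imaginary frequency of 1451i cm-1. In that motion, H8-O2 makes up 49% of the stretching of the three forming and breaking bonds in the imaginary mode, H8-C8 makes up 51% of the stretching of the three forming and breaking bonds in the imaginary mode, and C6-N5 makes up 0% of the stretching of the three forming and breaking bonds in the imaginary mode.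

How far has each bond come? For our yardstick, by bond order is meant the Wiberg bond order in the IAO basis, by charge the IAO charge, at B3LYP-D3(BJ)/def2-SVP. In the calculation, H8-O2 has made 54% of its change in bond order at the transition state, and H8-C8 has made 59% of its change in bond order. H8-C8 and H8-O2 are about equally far along at the transition state. Turning to the bond to nitrogen, C6-N5 has made 76% of its change in bond order at the transition state, and the bond order of C6-N5 at the transition state, 0.20, is smaller than that of H8-C8, 0.42. Where does that place the saddle point between the two ends? The three forming and breaking bonds have made 63% of their change in bond order on average at the transition state, and the transition state is late.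

How does the charge shift on N5 and on the travelling hydrogen? For nitrogen, we read 0.54 e on N5 at the reactant end of the path against 0.27 e on N5 at the transition state. For the hydrogen, we read 0.15 e on H8 at the reactant end of the path against 0.28 e on H8 at the transition state.

How high is the climb? Throughout, unless the sentence names something else, read every energy as electronic energy at PBE0-D3(BJ)/def2-SVP on geometries from B3LYP-D3(BJ)/def2-SVP in the gas phase and every barrier as measured from the reactant at its lowest located minimum. The climb comes out as a 47.1 kcal/mol barrier at PBE0-D3(BJ)/def2-SVP//B3LYP-D3(BJ)/def2-SVP in the gas phase, in electronic energy, above the reactant at its lowest located minimum. And where does the step end? The computed step closes with a 34.2 kcal/mol reaction energy at PBE0-D3(BJ)/def2-SVP//B3LYP-D3(BJ)/def2-SVP in the gas phase, in electronic energy, between the separate, relaxed molecules of the two sides. With the geometries unchanged, a better level, ωB97M-V/def2-TZVP, gives this step a reaction energy of +23.3 kcal/mol.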